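Start with what sits on the reacting atoms in `COC(=O)[C:4](C#N)=[N+:2]=[N-:1].O=C[CH:7]=[CH2:3]>>COC(=O)[C@:4]1(C#N)[N:2]=[N:1][C@H:7](C=O)[CH2:3]1`. The step drawn here, read from left to right, is a 1,3-dipolar cycloaddition of a diazo compound to an alkene.

What does the diazo carbon C4 carry? Besides its nitrogen chain it holds two groups: a methyl ester, attached through its carbonyl carbon, and a cyano group. C4 bears no hydrogen at all. The chain runs from C4 to the inner nitrogen N2, with its formal plus charge, and on to the terminal nitrogen N1, with its formal minus charge.

And the other partner? It is acrolein, a three-carbon aldehyde with a carbon-carbon double bond between C7 and C3. C3 is the methylene end, with two hydrogens and no other group. C7 holds one hydrogen and the formyl group, so the aldehyde carbon stands right next to the double bond.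

Which bonds must change? C4-C3 forms between the diazo carbon and the methylene end. N1-C7 forms between the terminal nitrogen and the carbon that bears the formyl group. C4-N2 drops to a single bond. C3-C7 drops to a single bond. Nothing in the drawing breaks outright: every pair of atoms joined in the reactants stays joined, and the formal charges are gone from the product.

What comes out? Walk round the product from C4 to N2, on to N1, then to C7 and C3, and back to C4: a ring of five atoms, with a double bond between its two nitrogens. The ester and the cyano group both remain on C4, now a ring carbon bonded to N2 and C3. The formyl group remains on C7, now a ring carbon bonded to N1 and C3. C3 is a ring methylene between them. C4 and C7 each carry four different substituents, and the product is drawn with a defined configuration at both.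

And at the saddle point? There the reacting atoms C4, N2, N1, C7 and C3 form a ring of five atoms. How far have C4-C3 and N1-C7 come at that point of the path?

At B3LYP-D3(BJ)/def2-SVP in the gas phase: electronic energies, counted from the complex of the two partners; a bond's progress is the share made of its change in Wiberg bond order between the path's two ends. The barrier comes to 19.1 kcal/mol, the reaction energy to -11.8 kcal/mol. The saddle point has C4-C3 at 2.10 Å (bond order 0.43) and N1-C7 at 2.28 Å (bond order 0.30). On the mean the two forming bonds have come 38% of their way at the saddle point; the 657 steps of its class computed alike show a median of 34%, eight of ten between 27% and 39%: this step lies at the upper edge of that span, within a point of its end. These steps split at their median reaction energy, -23.3 kcal/mol: the more downhill half has its saddle points at a median of 32%, the other half at 37%: in this class the bonds have come less far at the saddle points of the more downhill steps; this step is of the less downhill half. Beside two other classes computed alike, from the most downhill on, each with its median reaction energy and the median of how far the bonds have come at its saddle points: 158 steps of the kind a 1,3-dipolar cycloaddition of an azimine to an alkyne: -51.5 kcal/mol, 30%; this step's own class, 657 steps: -23.3 kcal/mol, 34%; 90 steps of the kind a retro-Diels-Alder loss of an alkyne from a 7-oxanorbornadiene to a furan: +11.2 kcal/mol, 60%. Eight of ten or more of the steps of this step's class keep within 7 points of its median; allow for as much on a next step of the class; less far the more downhill that next step is. For steps of this kind the more reliable ωB97M-V/def2-TZVP puts the reaction energy about 8 kcal/mol lower than B3LYP-D3(BJ)/def2-SVP does, which would make it about -20 kcal/mol for this step. At ωB97M-V/def2-TZVP the median reaction energy for this step's class would be about -31 kcal/mol in place of -23.3 kcal/mol.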